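Notes to self on the step `O=[C:7]=[CH:5]C(F)(F)F.CCO[CH:2]=[CH2:3]>>CCO[C@H:2]1[C@H:5](C(F)(F)F)[C:7](=O)[CH2:3]1`. Start with what is drawn. The ketene `O=[C:7]=[CH:5]C(F)(F)F` has its trifluoromethyl group on C5, and C7 next to it carries the oxygen. The enol ether `[CH2:3]=[CH:2]OCC` has the ethoxy group on C2, while C3 is a plain methylene end. C5-C2 forms and C7-C3 forms, so a four-membered ring closes. In the product `CCO[C@@H:2]1[CH2:3][C:7](=O)[C@H:5]1C(F)(F)F` the ethoxy carbon and the trifluoromethyl carbon are neighbours, and the carbonyl carbon sits between C5 and C3.

Before any number, the blind forecast. The forecaster reasoned that the enol ether would attack the central ketene carbon. It expected positive charge on C2 to be steadied by the ethoxy oxygen, and it expected negative charge on the ketene part to be steadied by the trifluoromethyl group. The forecaster argued that this push and pull should cooperate and keep the climb small for a cycloaddition. Against that, it expected a cost for bringing two closed-shell molecules together and for giving up conjugation. For the reaction energy, the forecaster reasoned that trading two pi bonds for two sigma bonds should release a lot of energy, and it thought that the small ring would take back only part of that.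

Now the energies, convention up front: barriers are counted from the separated molecules; unless something else is named they are given in electronic energy, in the gas phase, at ωB97M-V/def2-TZVP//B3LYP-D3(BJ)/def2-SVP. For this saddle point the calculation gives a 16.7 kcal/mol barrier in electronic energy above the separated molecules at ωB97M-V/def2-TZVP//B3LYP-D3(BJ)/def2-SVP in the gas phase. On the height of the climb, the blind forecast of 13.0 kcal/mol for the barrier in electronic energy above the separated molecules at ωB97M-V/def2-TZVP//B3LYP-D3(BJ)/def2-SVP in the gas phase was 3.7 kcal/mol too low. The product side comes out with a -26.7 kcal/mol reaction energy in electronic energy between the separate, relaxed molecules of the two sides at ωB97M-V/def2-TZVP//B3LYP-D3(BJ)/def2-SVP in the gas phase. The blind forecast of -38.0 kcal/mol for the reaction energy in electronic energy between the separate, relaxed molecules of the two sides at ωB97M-V/def2-TZVP//B3LYP-D3(BJ)/def2-SVP in the gas phase was 11.3 kcal/mol too low.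

Next question: from where do I count? The two partners form a complex on the way in, and taking that as the starting point leaves a 19.2 kcal/mol barrier in electronic energy above the complex of the two partners at ωB97M-V/def2-TZVP//B3LYP-D3(BJ)/def2-SVP in the gas phase. At the geometry's own level, counted from the complex of the two partners the barrier in electronic energy at B3LYP-D3(BJ)/def2-SVP in the gas phase is 4.9 kcal/mol higher than counted from the separated molecules. The depth of the complex is no sharp number here: in a double-zeta basis close partners borrow each other's basis functions, and that lowers both the complex and the transition state by a few kcal/mol against the separated molecules.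

Then the level of theory, same geometries throughout: the barrier in electronic energy above the separated molecules in the gas phase, always with the saddle point and the minima on both sides as optimised at B3LYP-D3(BJ)/def2-SVP, comes to 11.0 kcal/mol at B3LYP-D3(BJ)/def2-SVP, 8.2 kcal/mol at PBE0-D3(BJ)/def2-SVP, 10.5 kcal/mol at PBE0-D3(BJ)/def2-TZVP, 16.2 kcal/mol at ωB97X-D/def2-TZVP and 16.7 kcal/mol at ωB97M-V/def2-TZVP. Shifts against the geometry's own level, one at a time. To begin, going from B3LYP-D3(BJ)/def2-SVP to PBE0-D3(BJ)/def2-SVP//B3LYP-D3(BJ)/def2-SVP, in electronic energy in the gas phase, lowers the barrier, counted from the separated molecules, by 2.8 kcal/mol. With the triple-zeta basis, going from B3LYP-D3(BJ)/def2-SVP to PBE0-D3(BJ)/def2-TZVP//B3LYP-D3(BJ)/def2-SVP, in electronic energy in the gas phase, moves the barrier, counted from the separated molecules, by 0.5 kcal/mol, which counts as about the same. And for the range-separated functional, going from B3LYP-D3(BJ)/def2-SVP to ωB97X-D/def2-TZVP//B3LYP-D3(BJ)/def2-SVP, in electronic energy in the gas phase, raises the barrier, counted from the separated molecules, by 5.2 kcal/mol.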